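`O=C(c1ccccc1)[CH2:1][CH2:7][O:2][CH:6]=[O:8]`

Notes to self, reading the drawing: a benzoyl group sits on C1, the formate oxygen O2 sits on C7, and C1 and C7 are neighbours in the chain of `O=C(c1ccccc1)[CH2:1][CH2:7][O:2][CH:6]=[O:8]>>[OH:8][CH:6]=[O:2].O=C(c1ccccc1)[CH:1]=[CH2:7]`. The step drawn here, read from left to right, is an ester pyrolysis (syn elimination of an acid from a carboxylic or carbonic ester).

The reactant, `[O:8]=[CH:6][O:2][CH2:7][CH2:1]C(=O)c1ccccc1`, is a phenyl ketone with a two-carbon arm on the ketone carbon. C1 is the methylene carbon right next to the ketone carbonyl, and H1 is one of its two hydrogens. C7 is the second methylene carbon, bonded to C1 and to O2. O2 is the ester oxygen, singly bonded to C7 and to C6. C6 is the formyl carbon: it carries one hydrogen of its own, O2, and O8, the carbonyl oxygen of the ester. The phenyl ring and the ketone carbonyl stand as they are on both sides of the arrow.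

Six atoms react: H1, C1, C7, O2, C6 and O8. At the saddle point they form a ring, with the ketone carbonyl s-cis to the forming C1-C7 double bond.

On the acid side, H1-O8 forms, C6-O8 drops to a single bond and O2-C6 rises to a double bond. That gives formic acid, `[O:2]=[CH:6][OH:8]`: C6 keeps its hydrogen, and its two oxygens have traded roles. On the ketone side, H1-C1 and C7-O2 break and C1-C7 rises to a double bond. That gives phenyl vinyl ketone, `[CH2:7]=[CH:1]C(=O)c1ccccc1`, with the benzoyl group on C1 and C7 now a terminal methylene.

In this class one molecule passes through the saddle point; level, geometries and harmonic frequencies: B3LYP-D3(BJ)/def2-SVP, gas phase; both barriers count from the reactant at its lowest located minimum. Added here is the change in zero-point energy, the energy that a molecule's vibrations keep even at absolute zero. This reaction's barrier: 40.5 kcal/mol in electronic energy, 36.6 kcal/mol with zero-point energy; the correction is -3.9 kcal/mol. In the 208 reactions counted for this class the median correction is -4.7 kcal/mol, four in five from -5.1 kcal/mol to -4.2 kcal/mol. Taking 4.7 kcal/mol off the electronic barrier of each of these reactions gave the one with zero-point energy to within 0.5 kcal/mol in at least four cases in five: the margin to keep. Here: 35.8 kcal/mol with the median correction, 36.6 kcal/mol by the calculation: 0.8 kcal/mol apart, outside the margin.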